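Start with what hangs on the reacting atoms in `C1C[N+:5]([O-:6])=[CH:4]C1.C/[CH:3]=[CH:2]/C(F)(F)F>>C[C@H:3]1[C@H:4]2CCC[N:5]2[O:6][C@@H:2]1C(F)(F)F`. The left partner is a five-membered ring. N5 sits in that ring with a formal positive charge, and it carries O6, which has a formal negative charge. C4 is the ring carbon double-bonded to N5; it has one hydrogen and is joined to a ring methylene. So C4, N5 and O6 make a chain of three atoms, and C4 holds nothing beyond that hydrogen and the ring. The right partner is a small open-chain alkene with its double bond between C3 and C2. C3 carries a methyl group and one hydrogen. C2 carries a trifluoromethyl group and one hydrogen.

The step drawn here, read from left to right, is a 1,3-dipolar cycloaddition of a nitrone to an alkene.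

Reading the two sides against each other, two bonds form: C4-C3 and O6-C2. C4-N5 drops to a single bond. C3-C2 drops to a single bond. The methyl group ends up on C3, right next to C4, and the trifluoromethyl group ends up on C2, right next to O6. The product `C[C@H:3]1[C@H:4]2CCC[N:5]2[O:6][C@@H:2]1C(F)(F)F` has two five-membered rings that share the bond between C4 and N5, and three stereocentres, at C2, C3 and C4. The calculated transition state has C4, C3, C2, O6 and N5 in a ring of five atoms, endo with the methyl group as the reference group.

Now to follow these atoms along the path. What follows is electronic energy at B3LYP-D3(BJ)/def2-SVP in the gas phase, with each barrier counted from the complex of the two partners, wherever nothing else is named. The bond orders are of Wiberg's kind, in the IAO basis.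

Watch two pairs of atoms, C4 with C3 and O6 with C2: once 1% of the stretch of the path in which the bonds change lies behind, the electronic energy at B3LYP-D3(BJ)/def2-SVP in the gas phase has come to 4.2 kcal/mol above the complex of the two partners; C4-C3 measures 2.70 Å (bond order 0.07), O6-C2 measures 2.47 Å (0.07).

Where does the transition state lie on the way to C4-C3 and O6-C2? 50% of the stretch of the path in which the bonds change lies before the transition state. The two forming bonds have made 41% of their change in bond order at the transition state, on average: by that measure (under 40% early, over 60% late) it is central; where it lies on the way, in per cent of the stretch, is another measure.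

How high is the barrier to closing C4-C3 and O6-C2? The calculation gives a barrier that comes to 14.1 kcal/mol in electronic energy above the complex of the two partners at B3LYP-D3(BJ)/def2-SVP in the gas phase. Beside it stands a barrier that comes to 16.8 kcal/mol in electronic energy above the complex of the two partners at ωB97M-V/def2-TZVP//B3LYP-D3(BJ)/def2-SVP in the gas phase. Along the path the bonds change in one stage.

Now look again at C4-C3 and O6-C2: once 99% of the stretch of the path in which the bonds change lies behind, the electronic energy at B3LYP-D3(BJ)/def2-SVP in the gas phase has come to 13.1 kcal/mol below the complex of the two partners; C4-C3 measures 1.60 Å (bond order 0.93), O6-C2 measures 1.51 Å (0.90).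

From the point at 99% of that stretch the energy has 6.9 kcal/mol yet to fall to the minimum at the product end of the path. The step as drawn comes out with a reaction energy that comes to -20.0 kcal/mol in electronic energy between the minima at the two ends of the path at B3LYP-D3(BJ)/def2-SVP in the gas phase.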